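Student: For the step `N#C[C@H:9]1[C:5](=O)[CH:7]=[C:3]1F>>N#C/[CH:9]=[C:3](\F)[CH:7]=[C:5]=O`, how high is the barrier, and how far does that number differ from one level of theory to the next?

Tutor: Let us begin with the bonds, reading them off the drawing. C5-C9 breaks; this is the ring bond between the carbonyl carbon C5 and C9, the carbon that carries the cyano group. C5-C7 rises to a double bond. C3-C9 rises to a double bond as well. C7-C3 drops to a single bond, and C3 keeps its fluorine. The four-membered ring of the reactant is gone in the open chain of the product. As drawn, from left to right, this step is an electrocyclic ring opening of a cyclobutenone to a vinylketene.

Now to the energies. The saddle point and the minima on both sides were optimised at B3LYP-D3(BJ)/def2-SVP, the geometry's own level. Every other level here is a single point on those structures. Three questions stand open. How high is the barrier at each level? What reaction energy does each level give? And by how much does each barrier differ from the one at the geometry's own level?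

Unless something else is named, an energy here is an electronic energy at B3LYP-D3(BJ)/def2-SVP in the gas phase, and a barrier is counted from the reactant at its lowest located minimum.

The starting value is a barrier in electronic energy above the reactant at its lowest located minimum at B3LYP-D3(BJ)/def2-SVP in the gas phase that comes to 14.6 kcal/mol. The first single point comes with a barrier in electronic energy above the reactant at its lowest located minimum at B3LYP/def2-SVP//B3LYP-D3(BJ)/def2-SVP in the gas phase that comes to 14.8 kcal/mol. A change of basis set then brings a barrier in electronic energy above the reactant at its lowest located minimum at B3LYP/6-31G(d)//B3LYP-D3(BJ)/def2-SVP in the gas phase that comes to 14.9 kcal/mol. A further functional and basis set bring a barrier in electronic energy above the reactant at its lowest located minimum at M06-2X/def2-TZVP//B3LYP-D3(BJ)/def2-SVP in the gas phase that comes to 17.9 kcal/mol. The next single point shows a barrier in electronic energy above the reactant at its lowest located minimum at ωB97M-V/def2-TZVP//B3LYP-D3(BJ)/def2-SVP in the gas phase that comes to 18.6 kcal/mol. The last one, with its own functional and basis set, yields a barrier in electronic energy above the reactant at its lowest located minimum at ωB97X-D/6-311+G(d,p)//B3LYP-D3(BJ)/def2-SVP in the gas phase that comes to 19.2 kcal/mol.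

Now the reaction energies, in the same order. The calculation finds a reaction energy of -11.8 kcal/mol in electronic energy between the separate, relaxed molecules of the two sides at B3LYP-D3(BJ)/def2-SVP in the gas phase. The first single point returns a reaction energy of -12.3 kcal/mol in electronic energy between the separate, relaxed molecules of the two sides at B3LYP/def2-SVP//B3LYP-D3(BJ)/def2-SVP in the gas phase. Next comes a reaction energy of -11.3 kcal/mol in electronic energy between the separate, relaxed molecules of the two sides at B3LYP/6-31G(d)//B3LYP-D3(BJ)/def2-SVP in the gas phase. After that stands a reaction energy of -10.8 kcal/mol in electronic energy between the separate, relaxed molecules of the two sides at M06-2X/def2-TZVP//B3LYP-D3(BJ)/def2-SVP in the gas phase. The next entry is a reaction energy of -8.3 kcal/mol in electronic energy between the separate, relaxed molecules of the two sides at ωB97M-V/def2-TZVP//B3LYP-D3(BJ)/def2-SVP in the gas phase. The last single point returns a reaction energy of -7.4 kcal/mol in electronic energy between the separate, relaxed molecules of the two sides at ωB97X-D/6-311+G(d,p)//B3LYP-D3(BJ)/def2-SVP in the gas phase.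

Back to the barrier, level by level. What is the size of the dispersion term here? At B3LYP-D3(BJ)/def2-SVP, in electronic energy, the D3(BJ) dispersion term moves the barrier, counted from the reactant at its lowest located minimum, by 0.2 kcal/mol, which counts as about the same. And with the change of basis set? Set against B3LYP-D3(BJ)/def2-SVP, B3LYP/6-31G(d)//B3LYP-D3(BJ)/def2-SVP moves the barrier, counted from the reactant at its lowest located minimum, by 0.3 kcal/mol, which counts as about the same, both in electronic energy in the gas phase (this shift includes the effect of dropping the dispersion correction). What of the next single point? Set against B3LYP-D3(BJ)/def2-SVP, M06-2X/def2-TZVP//B3LYP-D3(BJ)/def2-SVP raises the barrier, counted from the reactant at its lowest located minimum, by 3.3 kcal/mol, both in electronic energy in the gas phase. And the one after it? Set against B3LYP-D3(BJ)/def2-SVP, ωB97M-V/def2-TZVP//B3LYP-D3(BJ)/def2-SVP raises the barrier, counted from the reactant at its lowest located minimum, by 4.0 kcal/mol, both in electronic energy in the gas phase. And the last? Set against B3LYP-D3(BJ)/def2-SVP, ωB97X-D/6-311+G(d,p)//B3LYP-D3(BJ)/def2-SVP raises the barrier, counted from the reactant at its lowest located minimum, by 4.6 kcal/mol, both in electronic energy in the gas phase.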